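`COC(=O)OC[C@@:3]1([Cl:7])[N:8]=[N:6]1`

Which bonds have to be made and broken, and between which of C3, N6, N8 and Cl7? You read that off the reaction as drawn: `COC(=O)OC[C@@:3]1([Cl:7])[N:8]=[N:6]1>>COC(=O)OC[C:3][Cl:7].[N:8]#[N:6]`. As drawn, from left to right, this step is a loss of dinitrogen from a diazirine to a carbene.

Start with the left side. What kind of molecule stands there? It holds a three-membered ring of one carbon and two nitrogens. In that ring C3 is the carbon, N6 and N8 are the nitrogens, and a double bond joins N8 to N6. What else sits on C3? Two substituents stand on it beyond the ring: Cl7 and a methylene group. Along the chain from that methylene group you meet an oxygen, then the carbon of a carbonate group with its carbonyl oxygen, then a second single-bonded oxygen, and a methyl group at the end. None of the atoms in that chain carries a label, and the chain is drawn the same on both sides of the arrow. Cl7 is also drawn on C3 on both sides, by a single bond.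

Now the right side. How many species do you count there? Two, from the one on the left. Which bonds break? C3-N8 breaks, and C3-N6 breaks. Which bonds form between atoms that were apart? None, as drawn. N8-N6 rises to a triple bond. What is new on the right, then? N8 and N6 stand as dinitrogen, a molecule of their own, and C3 now bears two groups, Cl7 and the methylene group, with the ring gone.

Both barriers count from the reactant at its lowest located minimum, at B3LYP-D3(BJ)/def2-SVP, with geometries and harmonic frequencies of that level, as an ideal gas at 298.15 K and 1 atm; in this class one molecule passes through the saddle point. From electronic to Gibbs free energy a barrier adds three changes: zero-point energy, thermal enthalpy, and entropy times minus the temperature. This reaction's barrier: 32.0 kcal/mol in electronic energy, 29.7 kcal/mol in free energy; the correction is -2.3 kcal/mol. The entropy term alone comes to -0.2 kcal/mol: a single molecule keeps its translation and nearly all its rotation on the way to the saddle point. Four in five of 53 counted reactions of the class show a correction from -2.8 kcal/mol to -1.3 kcal/mol, median -2.1 kcal/mol; here it lies inside that range. What to try on a further reaction of the class: take off 2.1 kcal/mol, allow a margin of 0.8 kcal/mol; at least four cases in five stayed inside that. 32.0 kcal/mol less 2.1 kcal/mol leaves 29.9 kcal/mol; computed: 29.7 kcal/mol; the gap, 0.2 kcal/mol, lies inside the margin.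

How often such an estimate holds was counted on some computed cases of the class; for further cases it may hold less often.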